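`C[C:6]#[N+:9][S-:5].C[CH:3]=[O:2]`

Note to self, reading the drawing: C6 carries a methyl group, and C3 carries a methyl group and a hydrogen. Next to C6 stands N9, with S5 at the end of the chain; next to C3 stands O2. The step as drawn: `C[C:6]#[N+:9][S-:5].C[CH:3]=[O:2]>>C[C:6]1=[N:9][S:5][C@H:3](C)[O:2]1`. As drawn, from left to right, this step is a 1,3-dipolar cycloaddition of a nitrile sulfide to a carbonyl group.

On the left are two molecules. The nitrile sulfide `C[C:6]#[N+:9][S-:5]` has the formal plus charge on N9 and the formal minus charge on S5. The other partner is acetaldehyde, `C[CH:3]=[O:2]`. On the right is one molecule, `C[C:6]1=[N:9][S:5][C@H:3](C)[O:2]1`, a five-membered ring with no formal charges. New on the product side are C6-O2 and S5-C3. No bond breaks outright. C6-N9 is drawn triple on the left and double on the right. O2-C3 drops to a single bond. C3 ends up with four different neighbours, O2, S5, methyl and hydrogen, and is drawn with a defined configuration.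

The comparison is of electronic energies in the gas phase; by reaction energy is meant the difference between the separate, relaxed molecules of the two sides; the two levels differ in how the energy is computed, not in the structures: the geometries are those of B3LYP-D3(BJ)/def2-SVP. For this step the calculation gives a reaction energy of -33.8 kcal/mol at B3LYP-D3(BJ)/def2-SVP and of -31.4 kcal/mol at B3LYP-D3(BJ)/def2-TZVP, a shift of +2.4 kcal/mol. Among the 63 steps counted for this class, the median shift is +2.9 kcal/mol and eight of ten fall between +2.2 kcal/mol and +3.5 kcal/mol; this step is among those counted and lies inside that span. For a further step of this class, the reaction energy at B3LYP-D3(BJ)/def2-TZVP is estimated as the one at B3LYP-D3(BJ)/def2-SVP plus 2.9 kcal/mol, give or take 0.7 kcal/mol, that span's farthest reach from its median; what the margin covers is the shift's spread among the counted steps, not the error of either level. Worked on this step, -33.8 kcal/mol plus 2.9 kcal/mol makes -30.9 kcal/mol; at B3LYP-D3(BJ)/def2-TZVP the calculation gives -31.4 kcal/mol, 0.5 kcal/mol away, inside the margin. On the same geometries the more reliable ωB97M-V/def2-TZVP gives this step a reaction energy of -40.9 kcal/mol.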